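`N#Cc1ccc(-c2ccccc2[C:7]2=[CH:2][C:5](=[O:6])[C:3](=[O:4])[O:9]2)cc1`

The bonds at issue, O9-C3 and C3-C5, are named by the labels of the reaction `N#Cc1ccc(-c2ccccc2[C:7]2=[CH:2][C:5](=[O:6])[C:3](=[O:4])[O:9]2)cc1>>N#Cc1ccc(-c2ccccc2[C:7]([CH:2]=[C:5]=[O:6])=[O:9])cc1.[C-:3]#[O+:4]`. As drawn, from left to right, this step is a loss of carbon monoxide from a furan-2,3-dione to an alpha-oxoketene. Both of these bonds break, and the drawing shows no new bond between atoms that were apart. The reactant `N#Cc1ccc(-c2ccccc2[C:7]2=[CH:2][C:5](=[O:6])[C:3](=[O:4])[O:9]2)cc1` holds a five-membered ring of C7, C2, C5, C3 and O9, with a double bond between C7 and C2. C2 bears one hydrogen. C5 carries O6 and C3 carries O4, each as a carbonyl oxygen, and C3-C5 joins the two carbonyl carbons. O9 is the ring oxygen, bonded to C3 and to C7. C7 also carries a benzene ring, and the position ortho to C7 on that ring holds a second benzene ring, with a cyano group para to the bond between the two rings. C3 and O4 make up the product carbon monoxide `[C-:3]#[O+:4]`, drawn with a formal negative charge on C3 and a formal positive charge on O4, and C3-O4 is a triple bond there. The ring opens to the chain of `N#Cc1ccc(-c2ccccc2[C:7](=[O:9])[CH:2]=[C:5]=[O:6])cc1`, in which C7-O9 rises to a double bond and C7 is a ketone carbon. C2-C7 drops to a single bond, C5-C2 rises to a double bond, and C2, C5 and O6 make up the ketene unit. A barrier is counted from the reactant at its lowest located minimum; the geometries are those optimised in the gas phase, and a solvent model enters by single-point energies on them; the barriers told here are electronic energies, all at B3LYP-D3(BJ)/def2-SVP. In the gas phase this step's barrier is 27.4 kcal/mol; in a conductor-like polarizable continuum model of toluene it is 29.3 kcal/mol, and the shift is +1.9 kcal/mol. Among the steps counted for the class, 368 in all, eight of ten shifts lie from +0.9 kcal/mol to +2.0 kcal/mol, around a median of +1.7 kcal/mol; this step is one of the counted; it lies within that span. For a further step that belongs to this class, the class's rule gives that step's barrier in the conductor-like model of toluene as the one in the gas phase plus 1.7 kcal/mol; the margin on that is 0.8 kcal/mol, the farthest that the span runs from its median; the margin speaks of the shift alone and leaves open whether the continuum model is right. Worked through for this step, 27.4 kcal/mol plus 1.7 kcal/mol equals 29.1 kcal/mol, and the calculation in the conductor-like model of toluene has 29.3 kcal/mol, so that 0.2 kcal/mol lies between the two, inside the margin; the barrier in the gas phase, left as it is, lies 1.9 kcal/mol from the value computed in the conductor-like model of toluene.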